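In `CC(=O)O[C:1](=[CH2:9])[CH-:8][N+:7](C)=[CH2:6]>>CC(=O)O[C:1]1=[CH:8][N:7](C)[CH2:6][CH2:9]1` the bond to be made is C6-C9, and the drawing has no connection between two atoms that has to be broken outright. As drawn, from left to right, this step is a 1,5-electrocyclisation of a C-vinyl azomethine ylide. On the left stands `[CH2:9]=[C:1]([CH-:8][N+:7](=[CH2:6])C)OC(C)=O`, an open chain with two formal charges of opposite sign, negative on C8 and positive on N7, and a net charge of zero. Its reacting skeleton runs from C9 through C1, C8 and N7 to C6, and each end of that chain is a methylene group: C9 is double-bonded to C1, and C6 is double-bonded to N7. C1 carries the acetate group through an oxygen atom, N7 carries a methyl group, and C8 carries one hydrogen. The new bond C6-C9 joins the two methylene ends and closes the chain on itself. What is lost is double-bond status at two places: C1-C9 drops to a single bond, and N7-C6 drops to a single bond. C8-C1, drawn single on the left, rises to a double bond. On the right stands `CC(=O)OC1=CN(C)CC1`, a neutral five-membered ring of four carbons and one nitrogen. Its one ring double bond has the nitrogen at one end and the acetate oxygen at the other. The two reaction energies told here are taken between the reactant and the product, each at its lowest located minimum, as the product side's energy less the reactant side's; geometries, harmonic frequencies and energies are all computed at B3LYP-D3(BJ)/def2-SVP in the gas phase; throughout this class one molecule becomes another. In electronic energy the reaction energy is -37.2 kcal/mol, with zero-point energy -34.9 kcal/mol: this step's correction comes to +2.3 kcal/mol. Every vibration keeps some energy even at absolute zero, its zero-point energy; the number of molecules stays the same, so no free motion is traded for vibration: the correction comes from vibrations that have grown stiffer or softer. Over 14,077 computed steps of every class in which one molecule becomes another (up to 26 non-hydrogen atoms), 0.0 kcal/mol is the median correction, and from -0.9 kcal/mol to +1.8 kcal/mol lie four in five; so a step of no known class is estimated by its electronic reaction energy unchanged, with 1.8 kcal/mol as the margin. +2.1 kcal/mol is the median correction of 124 counted steps of this one class; four in five of them lie from +1.8 kcal/mol to +2.5 kcal/mol; this step lies inside that range. Knowing the class sharpens the estimate: add 2.1 kcal/mol to the electronic reaction energy of a further step to reach the one with zero-point energy, margin 0.4 kcal/mol, as far as that range reaches from the median; what the margin covers is the correction's spread, not the error of a reaction energy. Worked on this step, the rule by the count of molecules keeps -37.2 kcal/mol; computed: -34.9 kcal/mol; 2.3 kcal/mol apart, outside the count's margin of 1.8 kcal/mol. The class's rule yields -37.2 kcal/mol plus 2.1 kcal/mol, that is -35.1 kcal/mol, and leaves 0.2 kcal/mol to the computed -34.9 kcal/mol: inside the class's margin of 0.4 kcal/mol; of the two the class's rule lands nearer.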